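`[H]/N=[C:8]([OH:4])/[CH:3]=[C:1](\C)N`

Two bonds carry this step: C1-O4 forms and C8-O4 breaks. In the reactant `[H]/N=[C:8]([OH:4])/[CH:3]=[C:1](\C)N` the hydroxyl oxygen O4 stands on C8, the carbon that is double-bonded to nitrogen; C8 is joined to C3, and C3 is double-bonded to C1, which bears a methyl group and an amino group. In the product `C[C:1](N)([OH:4])[CH:3]=[C:8]=N` the hydroxyl group stands on C1. C1-C3 drops to a single bond and C8-C3 rises to a double bond, so C8 ends with two double bonds, one to C3 and one to nitrogen. The hydroxyl group thus moves as a whole from one end of the three-carbon chain to the other. At the saddle point the reacting atoms C1, C3, C8 and O4 form a ring of four atoms.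

The saddle point and the minima on both sides of it were optimised at B3LYP-D3(BJ)/def2-SVP, and every other level enters as a single point on those geometries. How high is the barrier of this hydroxyl shift at the level of the geometries? What do the other levels give for it? By how much does the number move when the level changes? For the energies a convention is needed: what follows is electronic energy at B3LYP-D3(BJ)/def2-SVP in the gas phase wherever nothing else is named, with each barrier counted from the minimum at the reactant end of the path.

The calculation gives a 57.9 kcal/mol barrier in electronic energy above the minimum at the reactant end of the path at B3LYP-D3(BJ)/def2-SVP in the gas phase. With the same functional and basis set, taken in the form named next, the calculation gives a 58.2 kcal/mol barrier in electronic energy above the minimum at the reactant end of the path at B3LYP/def2-SVP//B3LYP-D3(BJ)/def2-SVP in the gas phase. The other functional, with the other basis set, gives a 57.9 kcal/mol barrier in electronic energy above the minimum at the reactant end of the path at ωB97M-V/def2-TZVP//B3LYP-D3(BJ)/def2-SVP in the gas phase.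

The energy of the product side is a separate question. At the level of the geometries the calculation gives a reaction energy of 22.3 kcal/mol in electronic energy between the minima at the two ends of the path at B3LYP-D3(BJ)/def2-SVP in the gas phase. Next comes a reaction energy of 22.3 kcal/mol in electronic energy between the minima at the two ends of the path at B3LYP/def2-SVP//B3LYP-D3(BJ)/def2-SVP in the gas phase. The remaining level gives a reaction energy of 18.5 kcal/mol in electronic energy between the minima at the two ends of the path at ωB97M-V/def2-TZVP//B3LYP-D3(BJ)/def2-SVP in the gas phase.

There remain the shifts of the barrier, in the same order of levels. Going from B3LYP-D3(BJ)/def2-SVP to B3LYP/def2-SVP//B3LYP-D3(BJ)/def2-SVP, in electronic energy in the gas phase, moves the barrier, counted from the minimum at the reactant end of the path, by 0.3 kcal/mol, which counts as about the same. Going from B3LYP-D3(BJ)/def2-SVP to ωB97M-V/def2-TZVP//B3LYP-D3(BJ)/def2-SVP, in electronic energy in the gas phase, moves the barrier, counted from the minimum at the reactant end of the path, by 0.0 kcal/mol, which counts as about the same.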